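On seeing `COC(=O)[C@H:3]1[CH2:4][C:2](=O)[N:6]1C`, the forecaster thought of a ring that would come apart into two pieces in one event. The four-membered ring holds C3, C4, C2 and N6. The products are `[CH2:4]=[CH:3]C(=O)OC` and `C[N:6]=[C:2]=O`. C4-C2 breaks and C3-N6 breaks, and these two bonds lie across the ring from each other.

How would the two cleavages share the work? The forecaster reasoned that the nitrogen lone pair could push toward C2 while C4-C2 stretched, and it reasoned that the ester group on C3 would help to take up whatever character the other fragment acquired. It therefore expected C4-C2 to be the more stretched of the two at the saddle point, and it expected C3-N6 to be elongated to a smaller extent.

Where on the path would the saddle point lie? The forecaster argued that both fragments would be stabilised products, so that the transition state should not come late. Its committed guess was a central one, in which both bonds would be cleaved in part.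

How high would the climb be? The forecaster reasoned that two sigma bonds would have to be given up with little bonding in return, so that the cost should be that of a thermal fragmentation of a four-membered ring. It thought that conjugation of the ester group in the s-cis arrangement would take something off that cost.

Now the calculated geometry, beginning with the carbon-carbon bond next to the carbonyl group. The optimised ring starts with a C4-C2 distance of 1.54 Å at the reactant end of the path, and the saddle point has a C4-C2 distance of 1.88 Å at the transition state. On this length, the forecast of 2.20 Å for C4-C2 came out 0.32 Å too long.

The carbon-nitrogen bond comes next. It starts from a C3-N6 distance of 1.47 Å at the reactant end of the path, and the located saddle point shows a C3-N6 distance of 2.26 Å at the transition state. The forecast of 1.95 Å for C3-N6 came out 0.31 Å too short.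

What does the motion at the saddle point consist of? The structure has a single imaginary frequency of 638i cm-1. Within that mode, C4-C2 makes up 86% of the stretching of the two breaking bonds in the imaginary mode.

How far have the bonds come? A word on definitions is needed here: charges are IAO charges and bond orders are Wiberg bond orders in the IAO basis, at B3LYP-D3(BJ)/def2-SVP. By that count, C4-C2 has made 50% of its change in bond order at the transition state, while C3-N6 has made 81% of its change in bond order. The other two ring bonds show a C4-C3 bond order of 1.40 and an N6-C2 bond order of 1.54. For the pair that is cleaved, the two breaking bonds have made 66% of their change in bond order on average. As to the place of the saddle point on the path, the blind forecast that the transition state would be central does not hold: the transition state is late.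

Where does the charge go in the ring? Nitrogen is the atom to look at: the calculation has N6 with a charge of -0.19 e at the reactant end of the path and N6 with a charge of -0.40 e at the transition state. Its carbonyl neighbour is found as C2 with a charge of 0.42 e at the reactant end of the path and C2 with a charge of 0.47 e at the transition state.

What remains is the energy. The convention: energies are given in electronic energy at ωB97M-V/def2-TZVP//B3LYP-D3(BJ)/def2-SVP in the gas phase, unless something else is named, and a barrier is counted from the minimum at the reactant end of the path. The fragmentation itself comes with an 11.9 kcal/mol reaction energy in electronic energy between the minima at the two ends of the path at ωB97M-V/def2-TZVP//B3LYP-D3(BJ)/def2-SVP in the gas phase. A continuum of acetonitrile has been tried as well: going from the gas phase to the SMD (solvation model based on density) continuum model of acetonitrile at B3LYP-D3(BJ)/def2-SVP, in electronic energy, raises the barrier, counted from the reactant at its lowest located minimum, by 1.5 kcal/mol. Among the other functionals, one single point yields a 51.3 kcal/mol barrier in electronic energy above the minimum at the reactant end of the path at B3LYP-D3(BJ)/def2-TZVP//B3LYP-D3(BJ)/def2-SVP in the gas phase, and another yields a 61.0 kcal/mol barrier in electronic energy above the minimum at the reactant end of the path at ωB97X-D/def2-TZVP//B3LYP-D3(BJ)/def2-SVP in the gas phase. At the reference level the ring opening faces a 59.6 kcal/mol barrier in electronic energy above the minimum at the reactant end of the path at ωB97M-V/def2-TZVP//B3LYP-D3(BJ)/def2-SVP in the gas phase. Set against that number, the blind forecast of 45.0 kcal/mol for the barrier in electronic energy above the minimum at the reactant end of the path at ωB97M-V/def2-TZVP//B3LYP-D3(BJ)/def2-SVP in the gas phase came out 14.6 kcal/mol too low.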